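The question: for `C/[C:8](=[C:9](\N)[C:1](=O)O)[NH2:5]>>C[C:8]#[C:9]N.O=[C:1](O)[NH2:5]`, with C1-N5 to form and C1-C9 and C8-N5 to break, how high is the barrier, and what allowance carries over to a next step of its kind?

In this step a carbon-nitrogen bond forms, a carbon-carbon bond breaks, a carbon-nitrogen bond breaks and a carbon-carbon double bond becomes a triple bond; the steps of its class, steps that start from one molecule, taken from a public data set and computed anew, all share this pattern of bonds between the same elements. The sorting looks at the changing bonds and at which of them share an atom, at nothing beyond in the molecule; the members hold up to 10 non-hydrogen atoms.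

The reactant `C/[C:8]([NH2:5])=[C:9](\N)[C:1](=O)O` is an open-chain carboxylic acid: a chain of four carbons with the acid group at one end, a methyl group at the other, and a double bond between C8 and C9. C9 carries the acid carbon C1 and an amino group of its own. C8 carries the methyl group and the amino nitrogen N5, which bears two hydrogens. C1 is bonded to C9, to a carbonyl oxygen and to a hydroxyl group. As drawn, N5 and C1 stand on the same side of the double bond, and the methyl group shares its side with the amino group on C9. At the saddle point C1, N5, C8 and C9 form a ring of four atoms.

The step gives two molecules. In carbamic acid `[NH2:5][C:1](=O)O` the new bond is C1-N5: C1 now bears N5, the carbonyl oxygen and the hydroxyl group. In the alkyne `C[C:8]#[C:9]N` C9-C8 is a triple bond, with the methyl group on C8 and the amino group on C9.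

On geometries from B3LYP-D3(BJ)/def2-SVP throughout: electronic energies in the gas phase, with barriers from the minimum at the reactant end of the path. At B3LYP-D3(BJ)/def2-SVP this step's barrier is 87.5 kcal/mol, at ωB97M-V/def2-TZVP 86.1 kcal/mol: a move by -1.4 kcal/mol. The class's own record, 56 steps computed alike: a median move of +0.5 kcal/mol, eight of ten from -3.4 kcal/mol to +5.5 kcal/mol: this step lies inside that span. The class's median move is small, +0.5 kcal/mol, so it is the allowance that counts; what carries over to a next step computed alike is the barrier at B3LYP-D3(BJ)/def2-SVP plus the class's median, with an allowance of 5.0 kcal/mol, as an estimate of the barrier at ωB97M-V/def2-TZVP: the sum lay that near in eight of ten or more of the steps counted. On this step itself the barrier at B3LYP-D3(BJ)/def2-SVP lies 1.4 kcal/mol from the one at ωB97M-V/def2-TZVP; the median added brings it to 88.0 kcal/mol, 1.9 kcal/mol away: within the allowance; on this step the median added makes the miss larger, not smaller. This step belongs to the 56 steps counted.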